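`FC(F)(F)[C:2]#[N+:5][O-:1].CC(=O)O[C:7]1=[CH:4]CCC1`

I start with what has to be made. C2-C7 and O1-C4 are the two new bonds in `FC(F)(F)[C:2]#[N+:5][O-:1].CC(=O)O[C:7]1=[CH:4]CCC1>>CC(=O)O[C@:7]12CCC[C@H:4]1[O:1][N:5]=[C:2]2C(F)(F)F`. C7-C4 drops to a single bond. C2-N5 is drawn triple on the left and double on the right. No drawn bond disappears.

Now the partners, one at a time. In `FC(F)(F)[C:2]#[N+:5][O-:1]` C2 carries the trifluoromethyl group and N5 stands between C2 and O1. N5 has the formal plus charge and O1 the formal minus, so the molecule is neutral. The ends of that chain are C2 and O1.

In `CC(=O)O[C:7]1=[CH:4]CCC1` the ring has five carbons. C7 and C4 are the two carbons of the double bond. C7 carries the ester oxygen and no hydrogen. C4 carries one hydrogen.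

The right side is `CC(=O)O[C@:7]12CCC[C@H:4]1[O:1][N:5]=[C:2]2C(F)(F)F`. I count the new ring: O1, N5, C2, C7, C4, five atoms. It shares C7-C4 with the old carbon ring. C2 still holds the trifluoromethyl group, C7 still holds the ester oxygen, and C4 still holds its hydrogen. O1 stays bonded to N5, and both atoms are formally uncharged now.

The step drawn here, read from left to right, is a 1,3-dipolar cycloaddition of a nitrile oxide to an alkene.

I fix my terms now. Read every energy as electronic energy at B3LYP-D3(BJ)/def2-SVP in the gas phase unless the sentence names something else, and every barrier as measured from the complex of the two partners. By bond order is meant the Wiberg bond order in the IAO basis.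

The atoms to watch are C2 and C7 on one side, O1 and C4 on the other. Once 4% of the stretch of the path in which the bonds change lies behind, the electronic energy at B3LYP-D3(BJ)/def2-SVP in the gas phase has come to 10.7 kcal/mol above the complex of the two partners; C2-C7 measures 2.50 Å (bond order 0.07), O1-C4 measures 2.59 Å (0.06).

Where does the transition state lie? The transition state lies at 28% of the stretch of the path in which the bonds change. Judged by how far the bond changes have come at the transition state, 26% on average (under 40% early, over 60% late), the transition state is early; the per cent of the stretch says where it lies on the way, which is another measure.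

How high does it stand? The calculation gives a barrier of 15.3 kcal/mol above the complex of the two partners, in electronic energy at B3LYP-D3(BJ)/def2-SVP in the gas phase. Right beside it I put a barrier of 18.3 kcal/mol above the complex of the two partners, in electronic energy at ωB97M-V/def2-TZVP//B3LYP-D3(BJ)/def2-SVP in the gas phase.

Along the path the bonds change in one stage.

Now I return to C2-C7 and O1-C4. What do the two bonds measure on the far side of the transition state? Once 97% of the stretch of the path in which the bonds change lies behind, the electronic energy at B3LYP-D3(BJ)/def2-SVP in the gas phase has come to 33.7 kcal/mol below the complex of the two partners; C2-C7 measures 1.58 Å (bond order 0.94), O1-C4 measures 1.65 Å (0.82).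

At 97% of that stretch the path is not yet at its end: the energy there lies 9.8 kcal/mol above the minimum at the product end of the path. The step as a whole has a reaction energy of -43.5 kcal/mol between the minima at the two ends of the path, in electronic energy at B3LYP-D3(BJ)/def2-SVP in the gas phase. With the geometries unchanged, a better level, ωB97M-V/def2-TZVP, gives this step a reaction energy of -53.4 kcal/mol.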